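Start with the groups at the reacting atoms, as you see them drawn in `N#[C:6][O:1][CH2:4][O:7]O>>[O:1]=[CH2:4].N#[C:6][O:7]O`: O1 carries a cyano group through its carbon C6, C4 is a methylene with two hydrogens, and O7 holds a further oxygen that bears a hydrogen. In this step a carbon-oxygen bond forms, two carbon-oxygen bonds break and a carbon-oxygen single bond becomes a double bond; the steps of its class, steps that start from one molecule, taken from two public data sets and computed anew, all share this pattern of bonds between the same elements. Of a structure only the changing bonds, and which of them have an atom in common, decide on membership; 10 non-hydrogen atoms is the largest member's size. What is the reactant, then? The molecule `N#[C:6][O:1][CH2:4][O:7]O` is one open chain of six heavy atoms, with C4 between O1 and O7, and no formal charge stands anywhere on it. Which bonds must change? At C6, O1-C6 breaks and O7-C6 forms, in the same step, so C6 exchanges one oxygen partner for another. At C4, C4-O7 breaks and C4-O1 rises to a double bond. And at the saddle point? The reacting atoms C6, O1, C4 and O7 form a ring of four atoms. What comes out? You get two molecules: `[CH2:4]=[O:1]`, formaldehyde, with C4 as its carbon and O1 as its oxygen, and `N#[C:6][O:7]O`, with the cyano group on O7. The two barriers are taken from the minimum at the reactant end of the path; one level serves throughout, B3LYP-D3(BJ)/def2-SVP in the gas phase, for geometries and harmonic frequencies too; in this class one molecule passes through the saddle point. To the electronic barrier is added the change in zero-point energy, the energy that a molecule's vibrations keep even at absolute zero. A correction of -2.8 kcal/mol leads from this step's barrier of 71.4 kcal/mol in electronic energy to 68.6 kcal/mol with zero-point energy. 110 steps counted for the class: a median correction of -2.7 kcal/mol, four in five between -3.4 kcal/mol and -1.6 kcal/mol; this step's correction lies inside that range. With 2.7 kcal/mol taken off, the electronic barrier met the barrier with zero-point energy within 1.1 kcal/mol in at least four of five counted steps; the same serves for a further step of the class. On this step the rule predicts 68.7 kcal/mol, the calculation finds 68.6 kcal/mol, 0.1 kcal/mol away, inside the margin.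

How often such an estimate holds was counted on some computed cases of the class; for further cases it may hold less often.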